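Which bonds change in this step, and how high is its barrier? Drawn as `N#C[C:6]1=[C:11](C#N)[C@@H:2]2[CH2:1][CH2:5][C@H:8]1[CH:3]=[C:4]2OC(F)(F)F>>N#C[c:6]1[c:11](C#N)[cH:2][c:4](OC(F)(F)F)[cH:3][cH:8]1.[CH2:1]=[CH2:5]`, the step starts from a reactant with a cyano group on C6, a cyano group on C11 and a trifluoromethoxy group on C4. Next to these atoms, C2 and C8 each bear one hydrogen, C3 bears one hydrogen, and C1 and C5 are methylene carbons. As drawn, from left to right, this step is a retro-Diels-Alder loss of an alkene from a bicyclooctadiene to an arene. The reactant has two bridgehead carbons, C2 and C8, joined by three bridges of two carbons each. One bridge is C11-C6, a double bond with a cyano group at each end. Another is C3-C4, a double bond with the trifluoromethoxy group at C4 and hydrogen at C3. The remaining bridge is C5-C1, a saturated link of two methylene carbons, bonded to C2 through C1 and to C8 through C5. C2 is also bonded to C11 and C4, and C8 to C6 and C3. Two bonds break: C2-C1 and C8-C5. C5-C1 rises to a double bond, and these two carbons leave as ethene, `C=C`. The remaining six-membered ring is the benzene ring of `N#C[c:6]1[cH:8][cH:3][c:4](OC(F)(F)F)[cH:2][c:11]1C#N`. In that ring, C2-C11, C2-C4, C6-C8 and C8-C3 gain double-bond character, while C11-C6 and C3-C4, drawn double in the reactant, become arene ring bonds. The two cyano groups stand on the neighbouring ring carbons C6 and C11, and the trifluoromethoxy group stands on C4, with C2 between C4 and C11. Counted from the reactant at its lowest located minimum: electronic energies, gas phase, geometries from B3LYP-D3(BJ)/def2-SVP throughout. The barrier of this step: 32.4 kcal/mol at B3LYP/def2-SVP; 30.6 kcal/mol at B3LYP-D3(BJ)/def2-SVP; the move, -1.8 kcal/mol. The class's own record, 111 steps computed alike: a median move of -1.1 kcal/mol, eight of ten from -1.5 kcal/mol to -0.8 kcal/mol: this step lies under the lower end of that span. Add the class's median to a barrier at B3LYP/def2-SVP: in eight of ten or more of these steps the sum lay within 0.4 kcal/mol of the barrier at B3LYP-D3(BJ)/def2-SVP; on a next step of the class allow for as much. For this step the sum did not come within the allowance: 31.3 kcal/mol, 0.7 kcal/mol from its barrier at B3LYP-D3(BJ)/def2-SVP; with nothing added the two barriers lie 1.8 kcal/mol apart; this step is itself among the 111 steps counted.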